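Take the step as drawn: `O(Cn1c([nH]c(c(N(C[CH:1]=[CH2:2])C(=O)CCl)[c:3]1)=O)=O)C(CO)CO>>c1(=O)[nH]c(=O)n([c:3]2[C@H:1]([CH2:2])CN(c12)C(=O)CCl)COC(CO)CO`. What sits on the reacting atoms? C3 belongs to the six-membered ring, carries no hydrogen and no substituent, and is the radical centre. One ring neighbour of C3 is the nitrogen bearing the ether side chain with its two hydroxyl groups. The other is the ring carbon bearing the amide nitrogen, and that amide nitrogen holds both the chloroacetyl group and the allyl group. Inside the allyl group, C1 is the inner alkene carbon, joined to the methylene on nitrogen, and C2 is the terminal methylene end.

Which bonds change? C1-C3 forms, and it is the one new bond as drawn. C2-C1 turns into a single bond, and in the product C2 carries the radical. What happens here is a closure of a five-membered ring by an aryl radical at an allyl group.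

Now you have questions to put. How far apart are C1 and C3 at the saddle? What has happened to the alkene bond there? How high does the barrier lie, and where does the step finish?

The alkene shows C2-C1 at 1.32 Å at the reactant end. At the transition state, you find a C1-C3 length of 2.34 Å at the saddle point, with a C2-C1 separation of 1.34 Å in the transition state. And in the new ring? There you have C1-C3 of length 1.52 Å at the path's product end, with C2-C1 of length 1.49 Å at the product end.

For the energies, gas-phase free energy (1 atm, 298 K, Grimme's treatment of low modes) is meant, counted from the minimum on the reactant side. The source of energies and geometries is OrbMol v2 (a neural network potential). The climb comes out as a 4.9 kcal/mol barrier. The step finishes with a reaction energy of -28.0 kcal/mol, between the path's two minima. The path was followed from one starting conformer. The potential approximates ωB97M-V with def2-TZVPD.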